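Which bonds change in the step `CC(C)[C:9]#[N+:7][O-:1].C[C:3](C(F)(F)F)=[O:6]>>CC(C)[C:9]1=[N:7][O:1][C@:3](C)(C(F)(F)F)[O:6]1`, where partner A is `CC(C)[C:9]#[N+:7][O-:1]`, which bears O1, N7 and C9, and partner B is `C[C:3](=[O:6])C(F)(F)F`, which bears C3 and O6, what does the transition state look like, how high is the barrier and where does the step end?

The frontier orbitals of the two partners come first. Partner A has the HOMO of partner A at -6.8 eV at B3LYP-D3(BJ)/def2-SVP and the LUMO of partner A at 0.6 eV at B3LYP-D3(BJ)/def2-SVP. Partner B has the HOMO of partner B at -7.9 eV at B3LYP-D3(BJ)/def2-SVP and the LUMO of partner B at -1.7 eV at B3LYP-D3(BJ)/def2-SVP. Which filled orbital lies closer to the empty orbital of the other molecule? The gap from the HOMO of partner A to the LUMO of partner B at B3LYP-D3(BJ)/def2-SVP, 5.1 eV, is smaller than the gap from the HOMO of partner B to the LUMO of partner A at B3LYP-D3(BJ)/def2-SVP, 8.5 eV.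

As drawn, from left to right, this step is a 1,3-dipolar cycloaddition of a nitrile oxide to a carbonyl group.

Now the structures. In partner A, C9 carries the isopropyl group and is triply bonded to N7, and N7 carries O1. In partner B, C3 carries a methyl group and the trifluoromethyl group and is doubly bonded to O6. Two bonds form, C9-O6 and O1-C3, and they join the two molecules into a ring of five atoms: C9, N7, O1, C3 and O6. In the same step C9-N7 drops to a double bond and O6-C3 drops to a single bond, and the formal charges on N7 and O1 disappear. Every atom of both reactants ends up in the product.

What stays open cannot be read from the drawing. How long are the two new bonds at the transition state, and how far has each come? Does charge pass from one molecule to the other? How high is the barrier?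

The optimised saddle point has a single imaginary frequency of 385i cm-1, and the reacting atoms form a ring of five atoms there. Its two new bonds stand at 2.02 Å for C9-O6 and 2.04 Å for O1-C3 at the transition state. The path ends with a C9-O6 distance of 1.36 Å at the product end of the path and an O1-C3 distance of 1.42 Å.

Bond orders tell how far each bond has come. The bond orders are of Wiberg's kind, in the IAO basis and the charges are IAO charges, at B3LYP-D3(BJ)/def2-SVP. The saddle point has a bond order of 0.28 for C9-O6 at the transition state and a bond order of 0.33 for O1-C3. C9-O6 has made 27% of its change in bond order, and O1-C3 has made 34% of its change in bond order. On average the two forming bonds stand at 30% of their change in bond order. The saddle point also carries a bond order of 2.19 for C9-N7, a bond order of 1.54 for O6-C3 and a bond order of 1.29 for N7-O1.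

Where between reactants and product does the saddle point lie? This is an early transition state, and the path has a single stage.

Which partner gives up electrons on the way there? Partner A has given up 0.14 e of charge at the transition state, and partner B has taken up 0.14 e of charge at the transition state.

The energies remain, for the height of the barrier and the end of the step. Unless something else is named, an energy here is an electronic energy at ωB97M-V/def2-TZVP on geometries from B3LYP-D3(BJ)/def2-SVP in the gas phase and a barrier is counted from the separated molecules. The calculation gives a barrier that comes to 5.5 kcal/mol above the separated molecules, in electronic energy at ωB97M-V/def2-TZVP//B3LYP-D3(BJ)/def2-SVP in the gas phase. The step ends with a -44.8 kcal/mol reaction energy between the separate, relaxed molecules of the two sides, in electronic energy at ωB97M-V/def2-TZVP//B3LYP-D3(BJ)/def2-SVP in the gas phase.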